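`CS(=O)(=O)[N:2]=[N+:5]=[N-:7].C[C:3](CC#N)=[CH2:8]`

The ring in which the bonds change has five atoms, N2, N5, N7, C8 and C3, and it closes in the reaction `CS(=O)(=O)[N:2]=[N+:5]=[N-:7].C[C:3](CC#N)=[CH2:8]>>CS(=O)(=O)[N:2]1[N:5]=[N:7][CH2:8][C@@:3]1(C)CC#N`. The step drawn here, read from left to right, is a 1,3-dipolar cycloaddition of an azide to an alkene. The azide offers its two end nitrogens: N2, which carries the methylsulfonyl group, and N7, which carries no substituent. The alkene offers C3, which bears a methyl group and a cyanomethyl group, and the methylene end C8. Two bonds form, N2-C3 and N7-C8. C3-C8 drops to a single bond, and N2-N5 drops to a single bond. How high is the saddle point on the way to this ring? How much does the quoted height depend on the kind of energy, on the level of theory and on the medium?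

Unless something else is named, barriers are counted from the separated molecules and given in electronic energy, in the gas phase, at ωB97M-V/def2-TZVP//B3LYP-D3(BJ)/def2-SVP. On this convention, the calculation gives an 18.9 kcal/mol barrier at ωB97M-V/def2-TZVP//B3LYP-D3(BJ)/def2-SVP in the gas phase, in electronic energy, above the separated molecules. The kinds of energy can now be taken in turn. Zero-point energy comes in at the start, and the saddle point then has a 20.1 kcal/mol barrier at ωB97M-V/def2-TZVP//B3LYP-D3(BJ)/def2-SVP in the gas phase, in electronic energy with zero-point energy, above the separated molecules. The enthalpy counterpart is a 19.5 kcal/mol barrier at ωB97M-V/def2-TZVP//B3LYP-D3(BJ)/def2-SVP in the gas phase, in enthalpy, above the separated molecules. For free energy, the figure becomes a 33.3 kcal/mol barrier at ωB97M-V/def2-TZVP//B3LYP-D3(BJ)/def2-SVP in the gas phase, in free energy (harmonic, 1 atm), above the separated molecules. The treatment of low modes after Grimme places the entropy of each vibration between that of a harmonic oscillator and that of a free rotor, closer to the rotor the softer the vibration, while zero-point energy and enthalpy stay harmonic. With that treatment the saddle point has a 33.9 kcal/mol barrier at ωB97M-V/def2-TZVP//B3LYP-D3(BJ)/def2-SVP in the gas phase, in free energy (low modes after Grimme, 1 atm), above the separated molecules. The standard state is the last variable of this kind, and the two remaining values are a 31.4 kcal/mol barrier at ωB97M-V/def2-TZVP//B3LYP-D3(BJ)/def2-SVP in the gas phase, in free energy (harmonic, 1 M), above the separated molecules and a 32.0 kcal/mol barrier at ωB97M-V/def2-TZVP//B3LYP-D3(BJ)/def2-SVP in the gas phase, in free energy (low modes after Grimme, 1 M), above the separated molecules.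

The geometries now stay as they are while the level of theory changes. Across the functionals, one set of structures, the saddle point and the minima on both sides as optimised at B3LYP-D3(BJ)/def2-SVP, gives a barrier in electronic energy above the separated molecules in the gas phase of 10.5 kcal/mol at B3LYP-D3(BJ)/def2-SVP, 16.6 kcal/mol at M06-2X/6-311+G(d,p), 11.1 kcal/mol at PBE0-D3(BJ)/def2-SVP, 20.9 kcal/mol at ωB97X-D/def2-TZVP and 18.9 kcal/mol at ωB97M-V/def2-TZVP. Each shift is counted against the level of the geometry itself. In electronic energy in the gas phase, the change from B3LYP-D3(BJ)/def2-SVP to M06-2X/6-311+G(d,p)//B3LYP-D3(BJ)/def2-SVP raises the barrier, counted from the separated molecules, by 6.1 kcal/mol. The next comparison is this one: in electronic energy in the gas phase, the change from B3LYP-D3(BJ)/def2-SVP to PBE0-D3(BJ)/def2-SVP//B3LYP-D3(BJ)/def2-SVP moves the barrier, counted from the separated molecules, by 0.6 kcal/mol: the two values count as about the same. The remaining functional closes the series, and in electronic energy in the gas phase, the change from B3LYP-D3(BJ)/def2-SVP to ωB97X-D/def2-TZVP//B3LYP-D3(BJ)/def2-SVP raises the barrier, counted from the separated molecules, by 10.4 kcal/mol.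

A continuum around the molecules is the last variation. Going from the gas phase to a conductor-like polarizable continuum model of acetonitrile at B3LYP-D3(BJ)/def2-SVP, in electronic energy, raises the barrier, counted from the separated molecules, by 2.1 kcal/mol, whereas going from the gas phase to the SMD (solvation model based on density) continuum model of acetonitrile at B3LYP-D3(BJ)/def2-SVP, in electronic energy, moves the barrier, counted from the separated molecules, by 0.6 kcal/mol: the two values count as about the same. The second solvent is treated with the same pair of models. Going from the gas phase to a conductor-like polarizable continuum model of toluene at B3LYP-D3(BJ)/def2-SVP, in electronic energy, raises the barrier, counted from the separated molecules, by 1.1 kcal/mol, whereas going from the gas phase to the SMD (solvation model based on density) continuum model of toluene at B3LYP-D3(BJ)/def2-SVP, in electronic energy, moves the barrier, counted from the separated molecules, by 0.1 kcal/mol: the two values count as about the same.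

Where does the step lead? Its end point is the ring `C[C@@:3]1(CC#N)[CH2:8][N:7]=[N:5][N:2]1S(C)(=O)=O`, with N2 bonded to C3 and N7 bonded to C8. The step has a -20.1 kcal/mol reaction energy at B3LYP-D3(BJ)/def2-SVP in the gas phase, in electronic energy, between the minima at the two ends of the path. It also has a -24.6 kcal/mol reaction energy at ωB97M-V/def2-TZVP//B3LYP-D3(BJ)/def2-SVP in the gas phase, in electronic energy, between the minima at the two ends of the path.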